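Start with what sits on the reacting atoms in `BrC=[C:1]=[O:5].O=[C:8]=[CH:6]C(F)(F)F>>O=[C:8]1[O:5]/[C:1](=C/Br)[C@H:6]1C(F)(F)F`. On the left you have two ketenes, `[O:5]=[C:1]=CBr` and `O=[C:8]=[CH:6]C(F)(F)F`. Take the bromine-bearing ketene. Its central carbon is C1, which carries O5 by a double bond, and on the other side of C1 stands a carbon with the bromine atom and one hydrogen. Now the other ketene. Its central carbon is C8, which carries an unlabelled oxygen, and its neighbour C6 bears one hydrogen and the trifluoromethyl group.

What do you find on the right? The product is `O=[C:8]1[O:5]/[C:1](=C/Br)[C@H:6]1C(F)(F)F`, and it has a four-membered ring. Go round that ring and you pass C8, O5, C1 and C6, and then you are back at C8. Which links are new? C6-C1 forms, joining the two ketenes carbon to carbon. C8-O5 forms as well, joining them at the other end. So two bonds form, and O5 is now attached to both C1 and C8.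

What becomes of the old double bonds? C6-C8 drops to a single bond. C1-O5 drops to a single bond too. And what stays as it was? C8 keeps its double bond to the unlabelled oxygen, and C1 keeps its double bond to the bromine-bearing carbon, which now stands outside the ring. All of these changes belong to one step, with one saddle point between the pair of ketenes and the product.

How high is that saddle point? Energies are electronic, at B3LYP-D3(BJ)/def2-SVP; the barrier is counted from the complex of the two partners; each number in a solvent rests on single points at the gas-phase geometries and is set against the gas phase; 0.5 kcal/mol or less counts as about the same. The calculation gives a barrier of 28.2 kcal/mol in the gas phase. For acetonitrile, the conductor-like model lowers the barrier by 1.9 kcal/mol; SMD lowers it by 2.2 kcal/mol. In the product as drawn, C6 bears four different groups: the hydrogen, the trifluoromethyl group, C1 and C8. For toluene, the conductor-like model lowers the barrier by 1.1 kcal/mol; SMD lowers it by 1.0 kcal/mol. Acetonitrile leaves the barrier 0.8 kcal/mol below where toluene leaves it, both in the conductor-like model. By charge is meant the IAO charge. The labelled atoms are the carbons C1, C6 and C8 and the oxygen O5 of the drawn structures, and at them C6-C1 and C8-O5 form while C6-C8 and C1-O5 drop to single bonds. The labelled atoms bear about as much charge, whatever its sign, at the transition state as at the reactant end of the path. Take 100 steps computed alike whose labelled atoms bear about as much charge, signs aside, at the transition state: acetonitrile in the conductor-like model lowers the barrier in 51 of them, leaves it about the same in 33 and raises it in 16; this step is among the 51 with the lower barrier; in SMD acetonitrile lowers this step's barrier.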